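`C[c:6]1[n:1][n:7][n:4](-c2cccc(C3OCCO3)c2)[n:3]1`

A: Start with the ring. The reactant has a five-membered ring of one carbon and four nitrogens.

B: What sits on it?

A: C6 carries a methyl group. N4 carries a phenyl ring, and that phenyl ring bears a dioxolane ring at the meta position. N3 lies between these two atoms, bonded to both. N1 and N7 carry no substituent: N1 is bonded to C6, N7 to N4, and the two are bonded to each other.

B: Write the step out.

A: Drawn out, the step is `C[c:6]1[n:1][n:7][n:4](-c2cccc(C3OCCO3)c2)[n:3]1>>C[C:6]#[N+:3][N-:4]c1cccc(C2OCCO2)c1.[N:1]#[N:7]`.

B: As drawn, from left to right, this step is a loss of dinitrogen from a 2,5-disubstituted tetrazole to a nitrile imine.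

A: Now read the bonds off the drawing. C6-N1 breaks. N4-N7 breaks. N1 and N7 leave the ring as a molecule of their own, and N1-N7 becomes a triple bond. In the other product, C6-N3 is drawn as a triple bond, with a formal plus charge on N3 and a formal minus charge on N4.

B: So the methyl group stays on C6 and the phenyl ring stays on N4. What is open? How high is the saddle point of this step? How far does that barrier move when the method changes and the geometries stay? Where does the step end?

A: Fix the terms for the energies: the level is ωB97M-V/def2-TZVP//B3LYP-D3(BJ)/def2-SVP in the gas phase and the energies are given in electronic energy, unless something else is named; a barrier is counted from the reactant at its lowest located minimum.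

B: And the height?

A: In the calculation, the step faces a barrier of 46.6 kcal/mol in electronic energy above the reactant at its lowest located minimum at ωB97M-V/def2-TZVP//B3LYP-D3(BJ)/def2-SVP in the gas phase.

B: Does that barrier stay put with other methods on the same geometries?

A: The barrier in electronic energy above the reactant at its lowest located minimum in the gas phase, always with the saddle point and the minima on both sides as optimised at B3LYP-D3(BJ)/def2-SVP, comes to 39.1 kcal/mol at B3LYP-D3(BJ)/def2-SVP, 38.5 kcal/mol at B3LYP-D3(BJ)/6-31G(d), 35.7 kcal/mol at B3LYP-D3(BJ)/def2-TZVP, 47.5 kcal/mol at PBE0-D3(BJ)/def2-SVP and 46.6 kcal/mol at ωB97M-V/def2-TZVP.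

B: Take the geometry's own method as the reference. What does a change of basis set do?

A: Going from B3LYP-D3(BJ)/def2-SVP to B3LYP-D3(BJ)/6-31G(d)//B3LYP-D3(BJ)/def2-SVP, in electronic energy in the gas phase, moves the barrier, counted from the reactant at its lowest located minimum, by 0.7 kcal/mol, which counts as about the same. For the second basis set, going from B3LYP-D3(BJ)/def2-SVP to B3LYP-D3(BJ)/def2-TZVP//B3LYP-D3(BJ)/def2-SVP, in electronic energy in the gas phase, lowers the barrier, counted from the reactant at its lowest located minimum, by 3.4 kcal/mol.

B: And a change of functional on the same basis set?

A: Going from B3LYP-D3(BJ)/def2-SVP to PBE0-D3(BJ)/def2-SVP//B3LYP-D3(BJ)/def2-SVP, in electronic energy in the gas phase, raises the barrier, counted from the reactant at its lowest located minimum, by 8.4 kcal/mol.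

B: Where does the step lead?

A: The path has a reaction energy in electronic energy between the minima at the two ends of the path at B3LYP-D3(BJ)/def2-SVP in the gas phase that comes to 18.0 kcal/mol. The step has a reaction energy in electronic energy between the minima at the two ends of the path at ωB97M-V/def2-TZVP//B3LYP-D3(BJ)/def2-SVP in the gas phase that comes to 19.8 kcal/mol.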